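`C[c:7]1[n:9][n:4](-c2cccc(-c3ccncc3)c2)[c:8](=O)[o:2]1`

A methyl group sits on C7, an aryl group on N4 and an exocyclic carbonyl oxygen on C8 in `C[c:7]1[n:9][n:4](-c2cccc(-c3ccncc3)c2)[c:8](=O)[o:2]1>>C[C:7]#[N+:9][N-:4]c1cccc(-c2ccncc2)c1.O=[C:8]=[O:2]`. The step drawn here, read from left to right, is a loss of carbon dioxide from a 1,3,4-oxadiazol-2(3H)-one to a nitrile imine. The reactant `C[c:7]1[n:9][n:4](-c2cccc(-c3ccncc3)c2)[c:8](=O)[o:2]1` is one neutral molecule with three rings. Its five-membered ring is made up of C7, N9, N4, C8 and O2, in that ring order, and it closes through the bond between O2 and C7. Three of these five atoms are heteroatoms: N9 and N4 are directly bonded to each other, and O2 stands between C7 and C8. N9 and O2 carry no substituent. C7 is bonded to N9, O2 and the methyl carbon. C8 is bonded to N4, O2 and the carbonyl oxygen, so N4 is bonded to N9, C8 and the aryl group. That aryl group is a benzene ring with a pyridine ring in the meta position relative to N4, and the pyridine ring is attached through the carbon para to its own nitrogen. The list of changing bonds includes none in the methyl group or in either of these two rings.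

Two ring bonds break, C7-O2 and N4-C8. They are not adjacent, so the five-membered ring is cut into two fragments: one with C7, N9 and N4, the other with C8 and O2. One molecule on the left therefore gives two on the right. In the smaller fragment, C8-O2 rises to a double bond, and C8 now bears two double bonds to oxygen, in `O=C=O`. In the open chain of `C[C:7]#[N+:9][N-:4]c1cccc(-c2ccncc2)c1`, C7-N9 rises to a triple bond, N9 bears a formal positive charge, and N4 bears a formal negative charge beside its aryl group. B3LYP-D3(BJ)/def2-SVP for energies, geometries and harmonic frequencies alike, an ideal gas at 298.15 K and 1 atm; in this class one molecule passes through the saddle point, and barriers count from the reactant at its lowest located minimum. The Gibbs free energy of activation is the electronic barrier plus the changes in zero-point energy and thermal enthalpy, plus the entropy term, which is minus the temperature times the change in entropy. 53.8 kcal/mol in electronic energy, 48.6 kcal/mol in free energy: a correction of -5.2 kcal/mol. The entropy term alone comes to -2.5 kcal/mol: a single molecule keeps its translation and nearly all its rotation on the way to the saddle point. Over 83 counted reactions of the class: a median of -5.0 kcal/mol, -5.7 kcal/mol to -4.2 kcal/mol for four in five; here it lies inside that range. A margin of 0.8 kcal/mol around the electronic barrier less 5.0 kcal/mol took in at least four in five of these reactions: keep it for a further reaction. What the median correction gives here, 48.8 kcal/mol, misses the computed 48.6 kcal/mol by 0.2 kcal/mol: inside the margin.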